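I start from the drawing: `c1ccc([C:6]#[N+:1][S-:4])cc1.CCO[C:3]#[CH:2]>>CCO[c:3]1[c:6](-c2ccccc2)[n:1][s:4][cH:2]1`. C6 carries the phenyl group and is bonded to N1. N1 carries S4, with a positive formal charge on N1 and a negative one on S4. On the alkyne, C3 carries the ethoxy group and C2 carries a hydrogen. C6-C3 forms and S4-C2 forms. So S4, N1, C6, C3 and C2 close a five-membered ring, with the phenyl group and the ethoxy group on neighbouring ring atoms.

The step drawn here, read from left to right, is a 1,3-dipolar cycloaddition of a nitrile sulfide to an alkyne.

Now I fix my ground. The saddle point and the minima on both sides were optimised at B3LYP-D3(BJ)/def2-SVP. Every other level I take up is a single point on those geometries. I have three questions. How high is the barrier at the level of the optimisation? What is the reaction energy there? How far do both numbers differ at the other levels?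

Unless something else is named, barriers are counted from the separated molecules and given in electronic energy, in the gas phase, at B3LYP-D3(BJ)/def2-SVP.

I begin with the level of the optimisation. The calculation gives a barrier of 8.5 kcal/mol at B3LYP-D3(BJ)/def2-SVP in the gas phase, in electronic energy, above the separated molecules. For the whole step, I have a reaction energy of -84.3 kcal/mol at B3LYP-D3(BJ)/def2-SVP in the gas phase, in electronic energy, between the separate, relaxed molecules of the two sides.

Now I turn to the first single point. The saddle point now lies at a barrier of 15.8 kcal/mol at B3LYP/6-31G(d)//B3LYP-D3(BJ)/def2-SVP in the gas phase, in electronic energy, above the separated molecules. The two ends of the step are separated by a reaction energy of -77.0 kcal/mol at B3LYP/6-31G(d)//B3LYP-D3(BJ)/def2-SVP in the gas phase, in electronic energy, between the separate, relaxed molecules of the two sides. I note the shift: in electronic energy in the gas phase, the change from B3LYP-D3(BJ)/def2-SVP to B3LYP/6-31G(d)//B3LYP-D3(BJ)/def2-SVP raises the barrier, counted from the separated molecules, by 7.3 kcal/mol.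

I keep that basis set and change the functional. This single point yields a barrier of 12.6 kcal/mol at M06-2X/6-31G(d)//B3LYP-D3(BJ)/def2-SVP in the gas phase, in electronic energy, above the separated molecules. The step as a whole comes out with a reaction energy of -86.8 kcal/mol at M06-2X/6-31G(d)//B3LYP-D3(BJ)/def2-SVP in the gas phase, in electronic energy, between the separate, relaxed molecules of the two sides. I write down this shift too: in electronic energy in the gas phase, the change from B3LYP-D3(BJ)/def2-SVP to M06-2X/6-31G(d)//B3LYP-D3(BJ)/def2-SVP raises the barrier, counted from the separated molecules, by 4.1 kcal/mol.

One single point remains, with another functional and another basis set. For the saddle point, I get a barrier of 14.5 kcal/mol at ωB97X-D/6-311+G(d,p)//B3LYP-D3(BJ)/def2-SVP in the gas phase, in electronic energy, above the separated molecules. The ring closure as drawn carries a reaction energy of -85.6 kcal/mol at ωB97X-D/6-311+G(d,p)//B3LYP-D3(BJ)/def2-SVP in the gas phase, in electronic energy, between the separate, relaxed molecules of the two sides. I finish with the last shift: in electronic energy in the gas phase, the change from B3LYP-D3(BJ)/def2-SVP to ωB97X-D/6-311+G(d,p)//B3LYP-D3(BJ)/def2-SVP raises the barrier, counted from the separated molecules, by 6.0 kcal/mol.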